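`O=[S@:8]1[CH2:3][C:9](c2ccc(Cl)cc2)=[CH:5][CH2:4][O:6]1`

Which bonds have to go? C3-S8 and C4-O6 are the two that break in `O=[S@:8]1[CH2:3][C:9](c2ccc(Cl)cc2)=[CH:5][CH2:4][O:6]1>>O=[S:8]=[O:6].Clc1ccc([C:9](=[CH2:3])[CH:5]=[CH2:4])cc1`. The step drawn here, read from left to right, is a retro-hetero-Diels-Alder loss of sulfur dioxide from a sultine to a diene. Now read the left side with me. You have a ring of six atoms, running S8, C3, C9, C5, C4, O6 and back to S8. S8 carries another oxygen, doubly bonded and outside the ring, and S8 is a stereocentre as drawn. C3 and C4 are both methylene carbons, C3 bonded to sulfur and C4 bonded to oxygen. C9 and C5 share the ring's double bond; C5 has one hydrogen, and C9 carries the para-chlorophenyl group. And the right side? There you find two molecules. One is sulfur dioxide, `O=[S:8]=[O:6]`, made of S8, O6 and the outer oxygen. The other is the diene `[CH2:4]=[CH:5][C:9](=[CH2:3])c1ccc(Cl)cc1`, a chain of four carbons running C3, C9, C5, C4, with a methylene end at C3 and another at C4. What is new there? No pair of atoms that stood apart on the left is bonded on the right. C3-C9 rises to a double bond, C5-C4 rises to a double bond, and O6-S8 rises to a double bond, while C9-C5 drops to a single bond. One set of geometries, optimised at B3LYP-D3(BJ)/def2-SVP, serves both levels; the comparison is of electronic energies in the gas phase; a reaction energy is the difference between the separate, relaxed molecules of the two sides. This step's reaction energy reads 16.4 kcal/mol at B3LYP-D3(BJ)/def2-SVP and 6.0 kcal/mol at B3LYP-D3(BJ)/def2-TZVP, a shift of -10.4 kcal/mol. Within the class, over 326 counted steps, the same change of level shifts the reaction energy by -10.8 kcal/mol in the median, by -11.6 kcal/mol to -10.1 kcal/mol in eight of ten; this step is among those counted and lies inside that span. For a further step in this class, the class's rule gives its reaction energy at B3LYP-D3(BJ)/def2-TZVP as the one at B3LYP-D3(BJ)/def2-SVP less 10.8 kcal/mol, allowing 0.8 kcal/mol, that span's farthest reach from its median; such a margin covers the move from one level to the other and says nothing of the error left at the second. Applied to this step, the rule turns 16.4 kcal/mol into 5.6 kcal/mol (less 10.8 kcal/mol); the value computed at B3LYP-D3(BJ)/def2-TZVP is 6.0 kcal/mol, 0.4 kcal/mol away, inside the margin.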